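`CC(Cl)=[C:9]=[O:7].CC(C)[C:4](C)=[C:8]=O`

Which bonds have to be made, and which have to give up order, among C4, C8, C9 and O7 in `CC(Cl)=[C:9]=[O:7].CC(C)[C:4](C)=[C:8]=O>>C/C(Cl)=[C:9]1/[O:7][C:8](=O)[C@@:4]1(C)C(C)C`?

The step drawn here, read from left to right, is a [2+2] cycloaddition of two ketenes to a 4-alkylidene beta-lactone (the diketene type).

Two bonds form, C4-C9 and C8-O7, and each runs from one ketene to the other. In the same step, C4-C8 drops to a single bond and C9-O7 drops to a single bond. No bond is cut outright, and every atom of both molecules stays in the product.

What are the two molecules? In `CC(Cl)=[C:9]=[O:7]`, the central ketene carbon C9 carries O7 and is double-bonded to a carbon bearing a methyl group and a chlorine atom. In `CC(C)[C:4](C)=[C:8]=O`, the central ketene carbon C8 carries an unlabelled oxygen atom and is double-bonded to C4, which bears a methyl group and an isopropyl group.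

Which atoms of each molecule react? The chlorine-bearing ketene reacts through C9 and O7, its carbon-oxygen unit. The isopropyl ketene reacts through C4 and C8, its carbon-carbon unit. The carbon bearing the chlorine atom gains no new partner, and neither does the unlabelled oxygen atom on C8.

What is new in the product, `C/C(Cl)=[C:9]1/[O:7][C:8](=O)[C@@:4]1(C)C(C)C`? It has a four-membered ring of C4, C8, O7 and C9. C4 now bears four carbon substituents: the methyl group, the isopropyl group, C8 and C9. C8 bears the ring oxygen O7 and its unlabelled oxygen atom as a carbonyl group. C9 bears O7, C4 and a double bond outside the ring to the carbon with the methyl group and the chlorine atom.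

Electronic energies in the gas phase, barriers from the separated molecules; both levels on geometries from B3LYP-D3(BJ)/def2-SVP. From B3LYP-D3(BJ)/def2-SVP to B3LYP-D3(BJ)/def2-TZVP this step's barrier goes from 14.9 kcal/mol to 17.5 kcal/mol: by +2.6 kcal/mol. In its class, 266 steps computed alike, the same change comes to +2.5 kcal/mol in the median and to between +1.2 kcal/mol and +3.4 kcal/mol in eight of ten: this step lies inside that span. For a next step of this class computed alike: add the class's median to the barrier at B3LYP-D3(BJ)/def2-SVP and allow for 1.3 kcal/mol: so near the sum came to the barrier at B3LYP-D3(BJ)/def2-TZVP in eight of ten or more of these steps. Held against this step: the sum, 17.4 kcal/mol, lies 0.1 kcal/mol from the barrier at B3LYP-D3(BJ)/def2-TZVP, 17.5 kcal/mol: inside the allowance.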